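How high is the barrier of this step, and what exactly does that number mean?

Start with the drawing: `c1ccc(O[C:8](=[CH2:2])[CH2:3][O:7][C:1]#[N:9])cc1>>c1ccc(O[C:8]([CH2:2][N:9]=[C:1]=[O:7])=[CH2:3])cc1`. On the left, a phenoxy group sits on C8, the central carbon of a three-carbon unit. C8 is double-bonded to the methylene end C2 and single-bonded to the methylene C3. O7 stands on C3, and O7 carries the cyano group, with C1 joined to N9 by a triple bond. On the right, N9 sits on C2, and N9, C1 and O7 make up a cumulated unit.

As drawn, N9-C2 forms and O7-C3 breaks. In the same step C8-C2 drops to a single bond and C3-C8 rises to a double bond. C1-O7 rises to a double bond too, and C1-N9 drops from a triple to a double bond. The reacting atoms form a ring of six atoms at the transition state.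

As drawn, from left to right, this step is a [3,3]-sigmatropic rearrangement of an allylic cyanate or thiocyanate to an isocyanate or isothiocyanate.

From the structures alone, what might one look for? The forecaster reasoned that the phenoxy group should donate electron density into the allyl fragment. It reasoned that this should help the carbon fragment while the oxygen leaves and the nitrogen arrives. The forecaster expected a barrier a little lower than for a bare allyl cyanate. The forecaster argued that the cumulated unit should be considerably more stable than the cyanate. It expected the step to be strongly exothermic.

Now to your second question. One saddle point can carry several correct numbers, depending on the kind of energy, the zero, the level and the medium. Let us fix the convention: unless something else is named, an energy here is an electronic energy at ωB97M-V/def2-TZVP on geometries from B3LYP-D3(BJ)/def2-SVP in the gas phase, and a barrier is counted from the reactant at its lowest located minimum. The calculation puts this saddle point at a barrier of 23.4 kcal/mol in electronic energy above the reactant at its lowest located minimum at ωB97M-V/def2-TZVP//B3LYP-D3(BJ)/def2-SVP in the gas phase. The blind forecast of 21.0 kcal/mol for the barrier in electronic energy above the reactant at its lowest located minimum at ωB97M-V/def2-TZVP//B3LYP-D3(BJ)/def2-SVP in the gas phase came out 2.4 kcal/mol too low.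

Next, ask where the count starts. A second starting point is the minimum at the reactant end of the path. Counted from it, the same saddle point has a barrier of 23.3 kcal/mol in electronic energy above the minimum at the reactant end of the path at ωB97M-V/def2-TZVP//B3LYP-D3(BJ)/def2-SVP in the gas phase.

Now keep the structures and change the level. Keeping the structures of the saddle point and of the minima on both sides as B3LYP-D3(BJ)/def2-SVP gave them, the barrier in electronic energy above the reactant at its lowest located minimum in the gas phase is 18.3 kcal/mol at B3LYP-D3(BJ)/def2-SVP, 16.7 kcal/mol at B3LYP-D3(BJ)/6-31G(d), 26.0 kcal/mol at M06-2X/def2-TZVP, 21.9 kcal/mol at PBE0-D3(BJ)/def2-SVP and 23.4 kcal/mol at ωB97M-V/def2-TZVP.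

Take the shifts one at a time. Set against B3LYP-D3(BJ)/def2-SVP, B3LYP-D3(BJ)/6-31G(d)//B3LYP-D3(BJ)/def2-SVP lowers the barrier, counted from the reactant at its lowest located minimum, by 1.6 kcal/mol, both in electronic energy in the gas phase. Next, set against B3LYP-D3(BJ)/def2-SVP, PBE0-D3(BJ)/def2-SVP//B3LYP-D3(BJ)/def2-SVP raises the barrier, counted from the reactant at its lowest located minimum, by 3.6 kcal/mol, both in electronic energy in the gas phase. The third comparison runs the same way: set against B3LYP-D3(BJ)/def2-SVP, M06-2X/def2-TZVP//B3LYP-D3(BJ)/def2-SVP raises the barrier, counted from the reactant at its lowest located minimum, by 7.7 kcal/mol, both in electronic energy in the gas phase.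

Two solvents come last, each with two continuum models. Going from the gas phase to a conductor-like polarizable continuum model of toluene at B3LYP-D3(BJ)/def2-SVP, in electronic energy, moves the barrier, counted from the reactant at its lowest located minimum, by 0.5 kcal/mol, which counts as about the same. With the second model, going from the gas phase to the SMD (solvation model based on density) continuum model of toluene at B3LYP-D3(BJ)/def2-SVP, in electronic energy, lowers the barrier, counted from the reactant at its lowest located minimum, by 1.1 kcal/mol. For the other solvent, going from the gas phase to a conductor-like polarizable continuum model of acetonitrile at B3LYP-D3(BJ)/def2-SVP, in electronic energy, moves the barrier, counted from the reactant at its lowest located minimum, by 0.9 kcal/mol, which counts as about the same. Its second model completes the set: going from the gas phase to the SMD (solvation model based on density) continuum model of acetonitrile at B3LYP-D3(BJ)/def2-SVP, in electronic energy, lowers the barrier, counted from the reactant at its lowest located minimum, by 1.5 kcal/mol.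

Where does the step lead? The path ends in a -31.0 kcal/mol reaction energy in electronic energy between the minima at the two ends of the path at B3LYP-D3(BJ)/def2-SVP in the gas phase. The step shows a -26.6 kcal/mol reaction energy in electronic energy between the minima at the two ends of the path at ωB97M-V/def2-TZVP//B3LYP-D3(BJ)/def2-SVP in the gas phase. The two sides have a -27.7 kcal/mol reaction energy in electronic energy between the separate, relaxed molecules of the two sides at ωB97M-V/def2-TZVP//B3LYP-D3(BJ)/def2-SVP in the gas phase. The blind forecast of -24.0 kcal/mol for the reaction energy in electronic energy between the separate, relaxed molecules of the two sides at ωB97M-V/def2-TZVP//B3LYP-D3(BJ)/def2-SVP in the gas phase came out 3.7 kcal/mol too high.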